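Let us begin with what the two paths share, and draw it on the board. They start from one and the same pair of molecules: the nitrone `C/[N+:3]([O-:6])=[CH:5]/c1ccc(F)cc1` and the alkyne `FC(F)(F)C[C:2]#[CH:4]`. We read the nitrone along its three reacting atoms. C5 carries a hydrogen and the fluorophenyl ring and is double-bonded to N3. N3 carries the methyl group and a formal positive charge, and O6 is bonded to N3 and carries a formal negative charge. In the alkyne, C4 is the terminal carbon with its hydrogen, and C2 is the substituted carbon, bearing a methylene group that leads on to the trifluoromethyl group.

On either path two bonds form, one from C5 and one from O6, each to a carbon of the alkyne. C5-N3 drops to a single bond, and the triple bond of the alkyne ends up as a double bond. Each product is a five-membered ring holding O6, N3, C5, C4 and C2, with the methyl group still on N3 and the fluorophenyl ring still on C5.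

The fork is a matter of which alkyne carbon goes to which end of the nitrone. The substituted carbon at oxygen path is drawn as `C/[N+:3]([O-:6])=[CH:5]/c1ccc(F)cc1.FC(F)(F)C[C:2]#[CH:4]>>C[N:3]1[O:6][C:2](CC(F)(F)F)=[CH:4][C@H:5]1c1ccc(F)cc1`: C5-C4 forms and O6-C2 forms. Its product is `C[N:3]1[O:6][C:2](CC(F)(F)F)=[CH:4][C@H:5]1c1ccc(F)cc1`, where the side chain stands on the carbon bonded to O6. The substituted carbon at carbon path is drawn as `C/[N+:3]([O-:6])=[CH:5]/c1ccc(F)cc1.FC(F)(F)C[C:2]#[CH:4]>>C[N:3]1[O:6][CH:4]=[C:2](CC(F)(F)F)[C@@H:5]1c1ccc(F)cc1`: C5-C2 forms and O6-C4 forms. Its product is `C[N:3]1[O:6][CH:4]=[C:2](CC(F)(F)F)[C@@H:5]1c1ccc(F)cc1`, where the side chain stands on the carbon bonded to C5.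

We are going to talk in bond orders, and by bond order is meant the Wiberg bond order in the IAO basis, at B3LYP-D3(BJ)/def2-SVP. Three questions now go on the board. How far have the new bonds come at each transition state? How high is each barrier? And what sets the two transition states apart?

We take the substituted carbon at oxygen path now, where the reacting atoms form a ring of five atoms at the saddle point. The optimised structure has C5-C4 at 2.18 Å and O6-C2 at 2.08 Å at the transition state of the substituted carbon at oxygen path. And in terms of bond order? C5-C4 has made 35% of its change in bond order, and O6-C2 has made 31% of its change in bond order.

Now we move across to the other path, again with a ring of five reacting atoms at the saddle point. Here the calculation locates C5-C2 at 2.28 Å and O6-C4 at 1.99 Å at the transition state of the substituted carbon at carbon path. The bond orders come next: C5-C2 has made 31% of its change in bond order, and O6-C4 has made 34% of its change in bond order.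

With both structures on the board, we are ready for energies. Unless something else is named, an energy here is an electronic energy at ωB97M-V/def2-TZVP on geometries from B3LYP-D3(BJ)/def2-SVP in the gas phase and a barrier is counted from the separated molecules. Coming to the two climbs from our shared pair of molecules, we find in the calculation that the barrier in electronic energy above the separated molecules at ωB97M-V/def2-TZVP//B3LYP-D3(BJ)/def2-SVP in the gas phase on the substituted carbon at carbon path, 14.1 kcal/mol, and that on the substituted carbon at oxygen path, 13.6 kcal/mol, are about the same. Set side by side, the barrier in electronic energy above the separated molecules at ωB97M-V/def2-TZVP//B3LYP-D3(BJ)/def2-SVP in the gas phase of the substituted carbon at oxygen path and that of the substituted carbon at carbon path lie 0.5 kcal/mol apart, which counts as about the same. For the verdict on the fork, the substituted carbon at oxygen path and the substituted carbon at carbon path lie too close to name a winner.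

What about the two products at the far end of each path? The reaction energy in electronic energy between the separate, relaxed molecules of the two sides at ωB97M-V/def2-TZVP//B3LYP-D3(BJ)/def2-SVP in the gas phase on the substituted carbon at carbon path, -48.7 kcal/mol, and that on the substituted carbon at oxygen path, -48.0 kcal/mol, are about the same.

Let us return to the saddle points and our third question. Where does each one stand along its path? The transition state is early in both paths. And how do the two new bonds of the substituted carbon at carbon path stand against each other? At the transition state of the substituted carbon at carbon path, O6-C4 and C5-C2 are about equally far along.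

One last pair of barriers goes on the board. The barrier in electronic energy above the separated molecules at B3LYP-D3(BJ)/def2-SVP in the gas phase on the substituted carbon at oxygen path, 9.7 kcal/mol, is higher than that on the substituted carbon at carbon path, 8.5 kcal/mol.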